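The forecaster thought at once of a formyl group passing from oxygen to nitrogen. The starting molecule is `C[C:2](O)([O:8][CH:3]=O)[NH2:4]`. C2 carries a methyl group, a hydroxyl group, the amino nitrogen N4 and the oxygen O8, and O8 in turn holds the formyl carbon C3. The products are `C[C:2](O)=[O:8]` and `O=[CH:3][NH2:4]`.

Which bonds must change? N4-C3 forms. C3-O8 breaks, and C2-N4 breaks as well. C2-O8, drawn single in the starting molecule, rises to a double bond in the acid. The four atoms C2, N4, C3 and O8 close a ring of four at the transition state.

How high would the climb be? The forecaster reasoned that a ring of four atoms would force poor angles on the reacting atoms. It reasoned that the lone pair of the nitrogen would have to reach the formyl carbon while the nitrogen is still partly held by its old partner. Against this, the forecaster argued that the collapse of the four-coordinate carbon should be helped along by its hydroxyl group, and that two carbonyl products should lie below the starting molecule. The barrier was guessed from the balance of these two thoughts.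

How long would the breaking bonds be at the saddle point? The forecaster thought that the formyl carbon would have to take up the nitrogen to a good degree so that the oxygen could leave. The bond from that carbon to the oxygen was therefore expected to be stretched and still present. The forecaster reasoned that the bond from the central carbon to nitrogen would have to lengthen to let the nitrogen reach across the small ring. It reasoned that lone pairs on the two neighbouring oxygen atoms would push this cleavage along, and it guessed the greater stretch for this bond.

Where on the path would the saddle point lie? The forecaster pictured both breaking bonds stretched and the new bond in good part made, and it concluded that the transition state would be central.

Now the geometry. The calculation gives 1.59 Å for N4-C3 and 1.89 Å for C3-O8 and 1.62 Å for C2-N4 at the transition state. For reference it gives C3-O8 measuring 1.36 Å at the reactant end of the path and C2-N4 measuring 1.44 Å. The saddle point has a single imaginary frequency of 341i cm-1, and C3-O8 makes up 55% of the stretching of the three forming and breaking bonds in the imaginary mode.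

How far has each bond gone? Here the charges are IAO charges and the bond orders are of Wiberg's kind, in the IAO basis, at B3LYP-D3(BJ)/def2-SVP. By this count N4-C3 has covered 60% of the way to its product bond order at the transition state, and C3-O8 has covered 65% of the way to its product bond order. For the third bond, C2-N4 has covered 29% of the way to its product bond order. Side by side, the bond order of C2-N4 at the transition state, 0.72, is larger than that of C3-O8, 0.37. The calculation also finds that the three forming and breaking bonds have made 51% of their change in bond order on average at the transition state, and that the path runs in one stage.

What of the charges? The calculation puts a charge of -0.37 e on O8 at the reactant end of the path and a charge of -0.55 e on N4. At the saddle point it puts a charge of -0.59 e on O8 at the transition state and a charge of -0.34 e on N4.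

How high is the climb? For what comes next, energies are given in electronic energy at ωB97M-V/def2-TZVP//B3LYP-D3(BJ)/def2-SVP in the gas phase, unless something else is named, and a barrier is counted from the minimum at the reactant end of the path. The calculation gives a barrier of 34.7 kcal/mol in electronic energy above the minimum at the reactant end of the path at ωB97M-V/def2-TZVP//B3LYP-D3(BJ)/def2-SVP in the gas phase. For the step as a whole it gives a reaction energy of -13.0 kcal/mol in electronic energy between the minima at the two ends of the path at ωB97M-V/def2-TZVP//B3LYP-D3(BJ)/def2-SVP in the gas phase.

The verdicts come item by item. On the energy, the blind forecast of 38.0 kcal/mol for the barrier in electronic energy above the minimum at the reactant end of the path at ωB97M-V/def2-TZVP//B3LYP-D3(BJ)/def2-SVP in the gas phase came out 3.3 kcal/mol too high. On the bond from the formyl carbon to oxygen, the blind forecast of 1.75 Å for C3-O8 at the transition state came out 0.14 Å too short, which counts as a hit. On the bond from the central carbon to nitrogen, the forecast of 1.95 Å for C2-N4 came out 0.33 Å too long. On the place of the saddle point, the blind forecast that the transition state would be central holds: the saddle point is central.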